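Here is the molecule to look at, `NC([c:5]1cc(-c2ccnc(N)n2)[nH:6][c:9]1-[c:10]1[c:3]([Cl:2])ccc[cH:4]1)=[O:7]`, and I will start at its far end, with the amino group on the six-membered pyrimidine ring. That ring hangs from a carbon of the pyrrole ring, the carbon bonded to N6. Step from there through N6 to C9, and you reach the moving part: C9-C10, the bond out to the phenyl ring. No bond forms or breaks: this is a turn around the bond that joins two aromatic rings, through the plane. Around C9-C10, C5 bears an acyl carbon, N6 bears a hydrogen, C3 bears a chlorine and C4 bears a hydrogen. Going through the plane brings C5 past C4 and N6 past C3. The geometries and energies were produced by OrbMol v2 (a neural network potential).

The forecaster pictured the two rings well out of line at the start, with the chlorine and the amide both pushing against a common plane and the amide the larger obstacle. The forecaster judged that the electron-rich pyrrole and the phenyl ring gained something from flattening, but too weakly to overcome those contacts. This passage was taken as the easier of the two, as the five-membered ring splayed its substituents outward, which left the chlorine room, and the polarised H6 offered it a mild attraction. The main penalty was placed where H4 met the amide, which could rotate out of the pyrrole plane only by giving up its conjugation and its contact with the phenyl face. Some opening of the bond angles at C9 and C10 was allowed for as further relief. Regained conjugation between the rings was counted against part of the cost, and the forecaster settled on a moderate barrier.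

Here is what the calculation gave, walking the path from end to end. The twist of one ring against the other goes from about 55° at the outset to 2° at the top and to about 50° at the finish. The guess for the twist at the start, 57°, lay about 2° too wide. The torsion C5-C9-C10-C3 is -177° at the top. Now look at the hinge itself. The angle C5-C9-C10 passes from 132° at the outset to 132° at the top and to 131° at the finish. At the outset C9-C10 is 1.48 Å, at the top 1.48 Å, at the finish 1.47 Å. Two contacts deserve your attention next. Where C5 passes C4, O7···H4 closes to 2.05 Å at the top. On the edge where N6 faces C3, the closest contact at the top is H6···Cl2 at 2.17 Å.

Now the energy. Counting starts at the starting form, in gas-phase electronic energy. The path crests at a saddle point 4.3 kcal/mol above the start. The path started from one starting conformer. On the forecast's main number, the guess for the barrier, 7.5 kcal/mol, came out 3.2 kcal/mol too high. The potential imitates ωB97M-V in def2-TZVPD. The end minus the start is 0.2 kcal/mol, too little to call one the lower. The passage with C5 facing C3 was not computed.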